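The groups at the reacting atoms can be read straight off the drawn reaction, `N/[C:6](=[CH:5]/O)[CH2:2][CH:9]=O>>N[C:6]([C@H:5](O)[CH:9]=O)=[CH2:2]`. Its class: steps of two public data sets, computed anew, in which bonds between the same elements form, break and change their order in the same pattern. The reactant is an open chain of four carbons with no ring. C6 carries an amino group and is double-bonded to C5, and C5 carries a hydroxyl group and one hydrogen, so this end of the chain is an enol and an enamine in one unit. The double bond is drawn with a defined geometry, with the amino and hydroxyl groups on opposite sides of it. C6 is also joined to the methylene carbon C2, which bears two hydrogens. C2 in turn is joined to C9, the carbon of an aldehyde group. The aldehyde group therefore sits on C2, at one end of the three-carbon stretch C2, C6, C5, and C5 stands at the other end.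

In this step the aldehyde group changes carbon, passing from C2 to C5. The bond C2-C9 breaks and C5-C9 forms. C2-C6 rises to a double bond and C6-C5 drops to a single bond. At the saddle point the reacting atoms C2, C6, C5 and C9 form a ring of four atoms. No hydrogen changes carbon, the amino group stays on C6 and the hydroxyl group stays on C5. C9 keeps its hydrogen and its oxygen. New in the product are a terminal methylene, C2, double-bonded to C6, and a drawn stereocentre at C5, which now bears the aldehyde group beside its hydroxyl group and hydrogen.

Electronic energies in the gas phase, barriers from the minimum at the reactant end of the path; both levels on geometries from B3LYP-D3(BJ)/def2-SVP. At M06-2X/def2-TZVP this step's barrier is 41.4 kcal/mol, at ωB97M-V/def2-TZVP 41.6 kcal/mol: a move by +0.2 kcal/mol. Eight of ten of the 808 steps of its class computed alike show a move between -1.1 kcal/mol and +2.2 kcal/mol, with a median of +0.4 kcal/mol: this step lies inside that span. A small median move, +0.4 kcal/mol: what counts on a next step of this class computed alike is the allowance, 1.8 kcal/mol around the barrier at M06-2X/def2-TZVP with the median added: it held in eight of ten or more of these steps. For this step the sum is 41.8 kcal/mol and the barrier at ωB97M-V/def2-TZVP 41.6 kcal/mol: 0.2 kcal/mol apart, within the allowance; with nothing added the two barriers lie 0.2 kcal/mol apart; this step is itself among the 808 steps counted.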